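A: Take `CCOC(=O)[C@@H:8]1[CH2:5][C:6](c2ccccc2)=[N:9]1>>CCOC(=O)/[CH:8]=[N:9]\[C:6](c1ccccc1)=[CH2:5]`. On the left a four-membered ring holds C5, C6, N9 and C8. C8 carries the ethyl ester group and one hydrogen, C6 carries the phenyl ring, and C5 is a methylene joined to both C6 and C8.

B: And on the right?

A: The four-membered ring is gone. C8 still carries the ester group and its hydrogen and is double-bonded to N9. N9 is singly bonded to C6, and C6 carries the phenyl ring and the terminal methylene C5.

B: Then what has to change?

A: C5-C8 breaks. C6-N9 drops to a single bond. C5-C6 rises to a double bond, and N9-C8 rises to a double bond. As drawn, from left to right, this step is a four-electron ring opening of a 1-azetine.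

B: Where was the saddle point found?

A: The saddle point and the minima on both sides were optimised at B3LYP-D3(BJ)/def2-SVP in the gas phase, and every other level here is a single point on those geometries. The transition state is s-cis: the non-reacting carbonyl group on C8 has its oxygen on the same side of its bond to C8 as the forming double bond N9-C8.

B: Two questions are open, then. How high does the saddle point stand above the reactant, and how far does that number differ from level to level? I also want the reaction energy each time.

A: Begin where the geometries come from. What follows is electronic energy at B3LYP-D3(BJ)/def2-SVP in the gas phase wherever nothing else is named, with each barrier counted from the reactant at its lowest located minimum. The calculation gives a barrier of 32.4 kcal/mol in electronic energy above the reactant at its lowest located minimum at B3LYP-D3(BJ)/def2-SVP in the gas phase. Next comes a 0.7 kcal/mol reaction energy in electronic energy between the separate, relaxed molecules of the two sides at B3LYP-D3(BJ)/def2-SVP in the gas phase.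

B: What does B3LYP-D3(BJ)/def2-TZVP give?

A: Its single point returns a barrier of 31.6 kcal/mol in electronic energy above the reactant at its lowest located minimum at B3LYP-D3(BJ)/def2-TZVP//B3LYP-D3(BJ)/def2-SVP in the gas phase. For the two sides it has a 0.1 kcal/mol reaction energy in electronic energy between the separate, relaxed molecules of the two sides at B3LYP-D3(BJ)/def2-TZVP//B3LYP-D3(BJ)/def2-SVP in the gas phase.

B: What is the shift against the level of the geometry?

A: In electronic energy in the gas phase, the change from B3LYP-D3(BJ)/def2-SVP to B3LYP-D3(BJ)/def2-TZVP//B3LYP-D3(BJ)/def2-SVP moves the barrier, counted from the reactant at its lowest located minimum, by 0.9 kcal/mol, which counts as about the same.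

B: Now M06-2X/6-31G(d). What stands there?

A: This single point comes to a barrier of 37.0 kcal/mol in electronic energy above the reactant at its lowest located minimum at M06-2X/6-31G(d)//B3LYP-D3(BJ)/def2-SVP in the gas phase. Beside it stands a 5.2 kcal/mol reaction energy in electronic energy between the separate, relaxed molecules of the two sides at M06-2X/6-31G(d)//B3LYP-D3(BJ)/def2-SVP in the gas phase. In electronic energy in the gas phase, the change from B3LYP-D3(BJ)/def2-SVP to M06-2X/6-31G(d)//B3LYP-D3(BJ)/def2-SVP raises the barrier, counted from the reactant at its lowest located minimum, by 4.6 kcal/mol.

B: And M06-2X/6-311+G(d,p), the remaining one?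

A: There the computed saddle point lies at a barrier of 36.1 kcal/mol in electronic energy above the reactant at its lowest located minimum at M06-2X/6-311+G(d,p)//B3LYP-D3(BJ)/def2-SVP in the gas phase. For the two sides the calculation has a 4.1 kcal/mol reaction energy in electronic energy between the separate, relaxed molecules of the two sides at M06-2X/6-311+G(d,p)//B3LYP-D3(BJ)/def2-SVP in the gas phase. In electronic energy in the gas phase, the change from B3LYP-D3(BJ)/def2-SVP to M06-2X/6-311+G(d,p)//B3LYP-D3(BJ)/def2-SVP raises the barrier, counted from the reactant at its lowest located minimum, by 3.7 kcal/mol.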